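`[CH:7]#[N+:1][S-:3].CO[C:4]1=[CH:8]CCC1=O`

Student: If the hydrogen on C7 of `C#[N+][S-]` is replaced by a cyanomethyl group, what happens to the barrier of its addition to `COC1=CCCC1=O`?

Tutor: Let us begin with the drawings and go one step at a time. The whole reaction of the hydrogen member is `[CH:7]#[N+:1][S-:3].CO[C:4]1=[CH:8]CCC1=O>>CO[C@:4]12C(=O)CC[C@H:8]1[CH:7]=[N:1][S:3]2`. The small partner is a chain of three atoms, C7, N1 and S3. The ring partner carries a methoxy group on C4, and C4 is joined by a double bond to C8 and by a single bond to the ketone carbon. In this step C7-C8 forms and S3-C4 forms, closing a new ring. C7-N1 drops to a double bond, and C8-C4 drops to a single bond.

The cyanomethyl member has `N#CC[C:7]#[N+:1][S-:3]` as its small partner and the same ring partner. The one group that differs, a methylene bearing a cyano group, stands directly on C7, an atom that gains a bond. That gives us three questions. What becomes of the barrier? What do we find at the transition state, around C7 above all? And where does each reaction end?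

Take the barrier. What follows is electronic energy at ωB97M-V/def2-TZVP on geometries from B3LYP-D3(BJ)/def2-SVP in the gas phase wherever nothing else is named, with each barrier counted from the separated molecules. In the calculation, going from the hydrogen member to the cyanomethyl member lowers the barrier in electronic energy above the separated molecules at ωB97M-V/def2-TZVP//B3LYP-D3(BJ)/def2-SVP in the gas phase by 3.0 kcal/mol, from 7.7 kcal/mol to 4.7 kcal/mol.

Now look inside the two transition states. Bond orders are Wiberg bond orders in the IAO basis and charges are IAO charges, at B3LYP-D3(BJ)/def2-SVP. The bond to ask about next is C7-C8, the new bond at the carbon that carries the group, and beside it stands S3-C4. How do these two compare in the hydrogen member? In the optimised structure, C7-C8 is further along than S3-C4 at the transition state of the hydrogen member. And where on the path do the two members stand? As computed, the transition state is early in both members.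

Next, set the members side by side. At the saddle points, the two members are about the same in the mean share of their change in bond order that the two forming bonds have made, the charge on S3, the charge on C8, the charge on C4 and the synchronicity, all at the transition state.

That leaves the atom that carries the group. What charge sits on C7? The calculation answers with a contrast: the charge on C7 at the transition state of the cyanomethyl member, 0.10 e, is more positive than that at the transition state of the hydrogen member, -0.05 e.

Where does each reaction end? Between the relaxed molecules, the reaction energy in electronic energy between the separate, relaxed molecules of the two sides at ωB97M-V/def2-TZVP//B3LYP-D3(BJ)/def2-SVP in the gas phase for the cyanomethyl member, -53.2 kcal/mol, is lower than that for the hydrogen member, -46.9 kcal/mol.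

One question remains for you to weigh: how far does the effect on the barrier hang on the level of theory? In the second set of computed energies, the barrier in electronic energy above the separated molecules at B3LYP-D3(BJ)/def2-SVP in the gas phase for the hydrogen member, -0.3 kcal/mol, is higher than that for the cyanomethyl member, -2.9 kcal/mol.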